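You start with what the drawing gives you: `N[C:1](N)=[CH2:6].C[CH2:3][CH2:2]O>>C/[CH:3]=[CH:2]/O.N[CH:1](N)[CH3:6]`. What sits on the reacting atoms? In the first molecule, an alkene, C1 bears two amino groups and C6 is a methylene end, joined to C1 by a double bond. In the second molecule, the alcohol propanol, C2 bears the hydroxyl group, and C3, next to it, bears the methyl group. The steps classed with this one are steps that start from two molecules, taken from a public data set and computed anew; they share one pattern of bonds with it: two carbon-hydrogen bonds form, two carbon-hydrogen bonds break, a carbon-carbon single bond becomes a double bond and a carbon-carbon double bond becomes a single bond. The sorting looks at the changing bonds and at which of them share an atom, at nothing beyond in the molecules; the members hold up to 10 non-hydrogen atoms. Which hydrogens take part? H2 is one of the two on C2, and H3 is one of the two on C3. In the alcohol, H2-C2 breaks and H3-C3 breaks. On the alkene, C1-H2 forms and C6-H3 forms. What of the carbon skeletons? C2-C3 rises to a double bond, and C1-C6 drops to a single bond. The reacting atoms, C1, C6, H3, C3, C2 and H2, form a ring of six atoms at the saddle point. And what is new in the products? You get an enol, and an ethane in which C1 bears the former H2 beside its two amino groups and C6 is a methyl group holding the former H3. The two barriers told here count from the separated molecules; in this class two molecules meet at the saddle point; all at B3LYP-D3(BJ)/def2-SVP in the gas phase, the geometries and harmonic frequencies too. Vibrations keep half a quantum each even at absolute zero: the zero-point energy; its change on the way to the saddle point goes into the barrier. -3.5 kcal/mol: that is the correction of this step, whose barrier is 49.8 kcal/mol in electronic energy and 46.3 kcal/mol with zero-point energy. 74 steps of the class are counted: their median correction is -3.3 kcal/mol, and four of five run from -4.0 kcal/mol to -2.7 kcal/mol; this step's correction lies inside that range. The rule to carry over: electronic barrier less 3.3 kcal/mol gives the barrier with zero-point energy, within 0.7 kcal/mol for at least four in five counted steps. Tried on this step: 49.8 kcal/mol with 3.3 kcal/mol taken off comes to 46.5 kcal/mol; the calculation gives 46.3 kcal/mol: 0.2 kcal/mol off, inside the margin. With the geometries unchanged, a better level, ωB97M-V/def2-TZVP, gives this step an electronic barrier of 60.7 kcal/mol.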